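`[H]/N=[C:4](/[C:5](O)=[O:6])[C:7](=C)N`

In the reactant, C4 carries an imine nitrogen and two carbon neighbours. One is C5, the carbon of a carboxylic acid group, with its hydroxyl group and the carbonyl oxygen O6. The other is C7, which bears an amino group and a methylene end. The reaction as drawn is `[H]/N=[C:4](/[C:5](O)=[O:6])[C:7](=C)N>>C=[C:7](N)[O:6][C:5](O)=[C:4]=N`. On the right, C7 keeps its amino group and its methylene end, but its link to the rest of the molecule now runs through O6. C5 keeps its hydroxyl group, and C4, with one carbon neighbour gone, stands in the middle of a cumulated chain between C5 and the nitrogen. Comparing the two sides gives the bonds that change: C7-O6 forms and C4-C7 breaks. In the same step C5-O6 drops to a single bond and C5-C4 rises to a double bond. The reacting atoms C4, C5, O6 and C7 make up a ring of four atoms at the transition state.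

From the structures, this step would count as a shift of a carbon group across the chain of C4, C5 and O6. In the forecaster's view, such a shift would have no low-energy concerted route. The forecaster reasoned that C7 would have to keep a bonding lobe toward C4 and O6 at once, and that the geometry of so small a ring would forbid this. The barrier should depend on how far C4-C7 would have to stretch for O6 to reach C7. The forecaster judged that the amino group on C7 would help only a little, since the oxygen would be a poor electrophile. The forecaster thought that the hydroxyl group and the imine nitrogen would spread the charge left behind on C4, but it was mistaken about the hydroxyl group, which sits on the middle atom of the chain from C4 to O6 and cannot share that charge by conjugation. It reasoned that the cumulated fragment would still be high in energy and would pull the transition state toward the product side. A late transition state was expected, with C4-C7 stretched a long way and C7-O6 only starting to close. The forecaster pictured a path in two stages, and it expected C4-C7 to break first and O6 to capture C7 afterwards. The forecaster assumed that a forbidden shift and a cumulated product would both add to the barrier.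

Now the path itself, taken from the reactant end onward. The level is B3LYP-D3(BJ)/def2-SVP in the gas phase and the energies are given in electronic energy, unless something else is named; a barrier is counted from the minimum at the reactant end of the path. The bond orders are of Wiberg's kind, in the IAO basis. The two bonds to watch meet at C7: the new contact to O6 and the old one to C4. At 1% of the stretch of the path in which the bonds change the electronic energy at B3LYP-D3(BJ)/def2-SVP in the gas phase is 30.3 kcal/mol above the minimum at the reactant end of the path, with C7-O6 at 2.43 Å (bond order 0.01), C4-C7 at 1.64 Å (0.92).

The next place to look is the saddle point of the path. Where does the transition state lie? The transition state comes at 59% of the stretch of the path in which the bonds change. The contacts of C7 within the ring of four atoms are again what to read there. At 59% of the stretch of the path in which the bonds change the electronic energy at B3LYP-D3(BJ)/def2-SVP in the gas phase is 93.2 kcal/mol above the minimum at the reactant end of the path, with C7-O6 at 1.92 Å (bond order 0.37), C4-C7 at 2.27 Å (0.28). At 59% of that stretch the path is not yet at its end: the energy there lies 41.0 kcal/mol above the minimum at the product end of the path. The whole step carries a reaction energy of 52.2 kcal/mol in electronic energy between the minima at the two ends of the path at B3LYP-D3(BJ)/def2-SVP in the gas phase.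

How high is the climb to the saddle point? The climb comes out as a barrier in electronic energy above the minimum at the reactant end of the path at B3LYP-D3(BJ)/def2-SVP in the gas phase that comes to 93.2 kcal/mol. Beside it stands a barrier in electronic energy above the minimum at the reactant end of the path at ωB97M-V/def2-TZVP//B3LYP-D3(BJ)/def2-SVP in the gas phase that comes to 96.8 kcal/mol. On the height of the climb, the blind forecast of 55.0 kcal/mol for the barrier in electronic energy above the minimum at the reactant end of the path at B3LYP-D3(BJ)/def2-SVP in the gas phase lies 38.2 kcal/mol under the calculated value. The blind forecast that the transition state would be late does not hold: judged by how far the bond changes have come, the transition state is central. As for the form of the path, the forecast that the path would run in two stages does not hold: the path runs in one stage.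

How far has each of the two bonds come, and where along the stretch? C4-C7 is half changed at 45% of the stretch of the path in which the bonds change, and C7-O6 is half changed at 65% of that stretch. At the transition state, C7-O6 is less advanced than C4-C7. Regarding the sequence of the two bonds, the blind forecast that C4-C7 would change before C7-O6 along the path has the numbers leaning in its favour: they put C4-C7 ahead, though not by enough on every measure for a firm call.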